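`C[CH:8]=[O:9].C[C:4](N)=[CH2:5]`

Two bonds have to be made: C5-C8 forms between the methylene end of `[CH2:5]=[C:4](C)N` and the carbonyl carbon of `C[CH:8]=[O:9]`, and C4-O9 forms between the amino-bearing carbon and the carbonyl oxygen. No bond is broken outright. C4-C5 drops to a single bond, and C8-O9 drops to a single bond as well. The whole change reads `C[CH:8]=[O:9].C[C:4](N)=[CH2:5]>>C[CH:8]1[O:9][C:4](C)(N)[CH2:5]1`. C4 carries a methyl group and an amino group, C8 a methyl group and a hydrogen, and both atoms keep these groups throughout. In the product `C[CH:8]1[CH2:5][C:4](C)(N)[O:9]1` the atoms C8, O9, C4 and C5 are joined in a closed chain with oxygen as one member. At the saddle point the reacting atoms form a ring of four atoms. The saddle point and the minima on both sides of it were optimised at B3LYP-D3(BJ)/def2-SVP in the gas phase; every other level enters as a single point on those geometries.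

How high does the saddle point lie above the two separated molecules, and how much does that height move when the level is changed while the geometries are kept? One convention comes before any energy: what follows is electronic energy at B3LYP-D3(BJ)/def2-SVP in the gas phase wherever nothing else is named, with each barrier counted from the separated molecules. For the geometry's own level the calculation finds a 25.2 kcal/mol barrier in electronic energy above the separated molecules at B3LYP-D3(BJ)/def2-SVP in the gas phase. What remains when the dispersion term is left out? The single points then show a 30.3 kcal/mol barrier in electronic energy above the separated molecules at B3LYP/def2-SVP//B3LYP-D3(BJ)/def2-SVP in the gas phase. As a difference, at B3LYP-D3(BJ)/def2-SVP, in electronic energy, the D3(BJ) dispersion term lowers the barrier, counted from the separated molecules, by 5.1 kcal/mol. Next comes a 28.1 kcal/mol barrier in electronic energy above the separated molecules at M06-2X/def2-TZVP//B3LYP-D3(BJ)/def2-SVP in the gas phase. The fourth level assigns the step a 26.7 kcal/mol barrier in electronic energy above the separated molecules at ωB97M-V/def2-TZVP//B3LYP-D3(BJ)/def2-SVP in the gas phase.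

How do these two levels stand against the level of the geometry? Taken in the same order, in electronic energy in the gas phase, the change from B3LYP-D3(BJ)/def2-SVP to M06-2X/def2-TZVP//B3LYP-D3(BJ)/def2-SVP raises the barrier, counted from the separated molecules, by 2.9 kcal/mol. For the remaining level, in electronic energy in the gas phase, the change from B3LYP-D3(BJ)/def2-SVP to ωB97M-V/def2-TZVP//B3LYP-D3(BJ)/def2-SVP raises the barrier, counted from the separated molecules, by 1.5 kcal/mol.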